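Five reacting atoms form the ring at the saddle point of the reaction `C=CC[N:2]=[N+:9]=[N-:6].Brc1ccc([C:8]#[CH:5])cc1>>C=CC[n:2]1[n:9][n:6][cH:5][c:8]1-c1ccc(Br)cc1`: N2, N9 and N6 on one side, C8 and C5 on the other. In `C=CC[N:2]=[N+:9]=[N-:6]` the three nitrogens stand in a row, with the carbon chain on N2. In `[CH:5]#[C:8]c1ccc(Br)cc1` the triple bond joins C8, which bears the bromophenyl ring, to C5, which bears a hydrogen. Two bonds form, N2-C8 and N6-C5, and in `C=CC[n:2]1[n:9][n:6][cH:5][c:8]1-c1ccc(Br)cc1` these close a ring in which the carbon chain on N2 and the bromophenyl ring on C8 stand on neighbouring atoms.

The step drawn here, read from left to right, is a 1,3-dipolar cycloaddition of an azide to an alkyne.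

The saddle point and the minima on both sides were optimised at B3LYP-D3(BJ)/def2-SVP, in gas phase; each other level in this discussion is a single point on those structures. How high is the barrier on that surface? How far does the number differ when the same structures go to the other levels? And what becomes of the energy between the two sides?

Unless something else is named, barriers are counted from the separated molecules and given in electronic energy, in the gas phase, at B3LYP-D3(BJ)/def2-SVP. Three levels stand beside the geometry's own, and the shifts come first. For the first of them, going from B3LYP-D3(BJ)/def2-SVP to B3LYP/6-31G(d)//B3LYP-D3(BJ)/def2-SVP, in electronic energy in the gas phase, raises the barrier, counted from the separated molecules, by 7.8 kcal/mol. The two remaining levels share a basis set and differ in functional. For the first of these, going from B3LYP-D3(BJ)/def2-SVP to ωB97M-V/def2-TZVP//B3LYP-D3(BJ)/def2-SVP, in electronic energy in the gas phase, raises the barrier, counted from the separated molecules, by 6.1 kcal/mol. For the second, going from B3LYP-D3(BJ)/def2-SVP to ωB97X-D/def2-TZVP//B3LYP-D3(BJ)/def2-SVP, in electronic energy in the gas phase, raises the barrier, counted from the separated molecules, by 8.1 kcal/mol.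

What are the barriers themselves, in the same order of levels? In the calculation, keeping the structures of the saddle point and of the minima on both sides as B3LYP-D3(BJ)/def2-SVP gave them, the barrier in electronic energy above the separated molecules in the gas phase is 12.1 kcal/mol at B3LYP-D3(BJ)/def2-SVP, 19.9 kcal/mol at B3LYP/6-31G(d), 18.2 kcal/mol at ωB97M-V/def2-TZVP and 20.2 kcal/mol at ωB97X-D/def2-TZVP.

Now the two sides of the reaction, taken as separate molecules. What energy lies between them at each of the four levels? The calculation arrives at a -75.0 kcal/mol reaction energy between the separate, relaxed molecules of the two sides, in electronic energy at B3LYP-D3(BJ)/def2-SVP in the gas phase. The first single-point level, in the same order, has a -67.9 kcal/mol reaction energy between the separate, relaxed molecules of the two sides, in electronic energy at B3LYP/6-31G(d)//B3LYP-D3(BJ)/def2-SVP in the gas phase. Next comes a -74.8 kcal/mol reaction energy between the separate, relaxed molecules of the two sides, in electronic energy at ωB97M-V/def2-TZVP//B3LYP-D3(BJ)/def2-SVP in the gas phase. The remaining level closes the series with a -73.9 kcal/mol reaction energy between the separate, relaxed molecules of the two sides, in electronic energy at ωB97X-D/def2-TZVP//B3LYP-D3(BJ)/def2-SVP in the gas phase.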